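`CCC[C:3]#[N+:1][S-:8].C[C:7](C)=[CH2:5]>>CCC[C:3]1=[N:1][S:8][CH2:5][C:7]1(C)C`

`CCC[C:3]#[N+:1][S-:8].C[C:7](CC#N)=[CH2:5]>>CCC[C:3]1=[N:1][S:8][CH2:5][C@@:7]1(C)CC#N`

As drawn, from left to right, either reaction is a 1,3-dipolar cycloaddition of a nitrile sulfide to an alkene.

Same in both: the nitrile sulfide, with a propyl group on C3, a triple bond C3-N1, and S8 bound to N1. Formal charges are plus on N1 and minus on S8. Also shared is the alkene's reacting pair: C5, a bare methylene end, double-bonded to C7, and one methyl group on C7.

Bond changes, identical for the two members: C3-C7 forms and S8-C5 forms. Nothing breaks as drawn. C3-N1 drops to a double bond and C7-C5 drops to a single bond. The formal charges on N1 and S8 are gone in the product.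

The one change sits on C7. In the methyl member C7 carries a second methyl group, and the alkene is isobutene. In the cyanomethyl member a cyanomethyl group stands in that place. The varied group is therefore attached directly to an atom that gains a bond. Its methylene carbon is joined to C7, and the cyano group lies one carbon further off, outside the reacting atoms.

Each product is a five-membered ring with one sulfur, one nitrogen and three carbons. The propyl group stays on C3. C7 becomes a quaternary ring carbon: two methyl groups in the methyl member's product, one methyl and one cyanomethyl group in the cyanomethyl member's, where C7 is a stereocentre and one enantiomer is drawn.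

Two barriers that lie 1.0 kcal/mol or less apart count as too close to call; a barrier means, for both members, the height above the separated molecules; electronic energy and the gas phase apply to every barrier here; no structure is optimised anew for either level: the geometries are those of B3LYP-D3(BJ)/def2-SVP.

At B3LYP-D3(BJ)/def2-SVP one finds a barrier of 8.7 kcal/mol for the methyl member and of 6.9 kcal/mol for the cyanomethyl member; between the two lies a gap of 1.8 kcal/mol, the cyanomethyl member being the lower.

At B3LYP-D3(BJ)/def2-TZVP the calculation gives 11.4 kcal/mol for the methyl member and 10.2 kcal/mol for the cyanomethyl member: the two lie 1.2 kcal/mol apart, and the cyanomethyl member has the lower barrier.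

With the change of level the methyl member's barrier moves by +2.7 kcal/mol and the cyanomethyl member's by +3.3 kcal/mol; the gap between the two, counted as the cyanomethyl member's barrier less the methyl member's, changes from -1.8 kcal/mol to -1.2 kcal/mol, by 0.6 kcal/mol.

With 522 pairs of 364 reactions of this class counted, the same change of level moves a barrier by 2.7 kcal/mol in the median and a pair's gap by 0.4 kcal/mol, sizes without sign; eight of ten gaps move by 0.8 kcal/mol or less; the order that is called at B3LYP-D3(BJ)/def2-SVP, in 284 pairs, stands at B3LYP-D3(BJ)/def2-TZVP in 254, is turned round in none and is too close to call in 30; this pair is among those counted.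

Where a further pair of the class comes in, the estimate of the gap at B3LYP-D3(BJ)/def2-TZVP is the gap at B3LYP-D3(BJ)/def2-SVP, to within 0.8 kcal/mol in eight cases of ten; the barriers themselves move at least twice as far: 2.7 kcal/mol in the median against 0.4 kcal/mol; how true either level is lies outside these numbers.

For this pair the gap's move is 0.6 kcal/mol: within the 0.8 kcal/mol that covers eight cases of ten; the order of the two holds, with the cyanomethyl member the lower at B3LYP-D3(BJ)/def2-SVP as at B3LYP-D3(BJ)/def2-TZVP.

How often such an estimate holds was counted on some computed cases of the class; for further cases it may hold less often.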